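Start with the groups, and you can read them straight off `CC(C)[N+:6](=[CH2:5])[C-:8](C#N)[C:3](C(F)F)=[O:4]`. N6 carries an isopropyl group and a formal positive charge, and it stands in a double bond to C5, a methylene carbon with no other substituent. The third neighbour of N6 is C8, which carries the formal negative charge. On C8 sit a cyano group and the acyl carbon C3. C3 in turn holds the difluoromethyl group and is doubly bonded to O4. Now you have the two atoms at the ends of the chain: the methylene carbon C5 and the acyl oxygen O4, with N6, C8 and C3 lying between them.

Here is the whole step as drawn: `CC(C)[N+:6](=[CH2:5])[C-:8](C#N)[C:3](C(F)F)=[O:4]>>CC(C)[N:6]1[CH2:5][O:4][C:3](C(F)F)=[C:8]1C#N`.

The step drawn here, read from left to right, is a ring closure of an acyl azomethine ylide to a 4-oxazoline.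

The product holds a five-membered ring. One new bond is drawn, C5-O4, and it closes that ring. In the same step, as drawn, N6-C5 drops to a single bond, C3-O4 drops to a single bond, and C8-C3 rises to a double bond. The formal charges on N6 and C8 are gone from the drawing on the right. Two things are open for you to follow along the path: how high the barrier stands, and where the transition state lies on the way.

For the numbers from here on, here the level is B3LYP-D3(BJ)/def2-SVP in the gas phase, energies are told in electronic energy and a barrier is measured from the minimum at the reactant end of the path, save where something else is named. For the bonds, the bond orders are of Wiberg's kind, in the IAO basis.

Take C5 and O4, the pair that the new bond joins: at 3% of the stretch of the path in which the bonds change, the electronic energy at B3LYP-D3(BJ)/def2-SVP in the gas phase is 5.9 kcal/mol above the minimum at the reactant end of the path, with C5-O4 at 2.37 Å (bond order 0.16).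

Where does the transition state lie? The transition state is reached at 49% of the stretch of the path in which the bonds change.

How high is the barrier? You are looking at a barrier that comes to 8.3 kcal/mol in electronic energy above the minimum at the reactant end of the path at B3LYP-D3(BJ)/def2-SVP in the gas phase. Beside it stands a barrier that comes to 6.5 kcal/mol in electronic energy above the minimum at the reactant end of the path at ωB97M-V/def2-TZVP//B3LYP-D3(BJ)/def2-SVP in the gas phase.

How far has the bond change come at that transition state? Judged by how far the bond change has come at the transition state, 38% (under 40% early, over 60% late), the transition state is early; the per cent of the stretch says where it lies on the way, which is another measure. The path has a single stage.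

And where on the stretch does the new bond reach its midpoint? C5-O4 is half changed at 59% of the stretch of the path in which the bonds change.

Now go back to C5 and O4: at 98% of the stretch of the path in which the bonds change, the electronic energy at B3LYP-D3(BJ)/def2-SVP in the gas phase is 0.0 kcal/mol above the minimum at the reactant end of the path, with C5-O4 at 1.50 Å (bond order 0.84).

At 98% of that stretch the path is not yet at its end: the energy there lies 2.0 kcal/mol above the minimum at the product end of the path. For the step as a whole, the calculation gives a -2.0 kcal/mol reaction energy in electronic energy between the minima at the two ends of the path at B3LYP-D3(BJ)/def2-SVP in the gas phase.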